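Start with the two substrates as drawn, `[CH2:3]=[CH:4][C@@H:5](CC)[N+:2](C)(C)[O-:8]` and `[CH2:3]=[CH:4][C@@H:5](C(=O)CC)[N+:2](C)(C)[O-:8]`. Each has a formally positive nitrogen, N2, carrying two methyl groups and a formally negative oxygen, O8. N2 is bonded to C5, and C5 also holds C4, which is double-bonded to the end carbon C3. The only difference is the other group on C5: an ethyl group in one molecule, a propanoyl group in the other. That group sits directly on an atom that loses a bond, and its neighbours are N2 and C4.

The ethyl member as drawn is `CC[C@H:5]([CH:4]=[CH2:3])[N+:2](C)(C)[O-:8]>>CC/[CH:5]=[CH:4]/[CH2:3][O:8][N:2](C)C`. O8 swings over to the alkene end: C3-O8 forms, C5-N2 breaks, C3-C4 drops to a single bond and C4-C5 rises to a double bond. The propanoyl member makes the same drawn changes.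

The forecaster mistakenly pictured the electrons of the breaking C5-N2 bond moving into the new C4-C5 double bond, when formally they leave with N2 as its lone pair. From that picture it reasoned that C5 would carry developing negative charge at the transition state. An ethyl group on C5 would do nothing to help that charge, the forecaster thought. A carbonyl group on C5 should spread the charge onto its oxygen, and it should also bring conjugation with the forming double bond into play. The forecaster argued that the ketone would weaken C5-N2 in the reactant. The forecaster concluded that the propanoyl member would have the lower barrier, and it guessed the size of the gap as well.

The setting, unless another is named: electronic energy, ωB97M-V/def2-TZVP//B3LYP-D3(BJ)/def2-SVP, the gas phase, with a barrier measured from the reactant at its lowest located minimum. The blind forecast that the propanoyl member would have the lower barrier holds: the barrier in electronic energy above the reactant at its lowest located minimum at ωB97M-V/def2-TZVP//B3LYP-D3(BJ)/def2-SVP in the gas phase for the ethyl member, 21.1 kcal/mol, is higher than that for the propanoyl member, 18.3 kcal/mol. On the size, the blind forecast of 4.0 kcal/mol for the gap by which the propanoyl member would lie below the other, both barriers taken in electronic energy above the reactant at its lowest located minimum at ωB97M-V/def2-TZVP//B3LYP-D3(BJ)/def2-SVP in the gas phase, came out 1.2 kcal/mol too large, which counts as a hit. Going from one member to the other in the calculation, the barrier in electronic energy above the reactant at its lowest located minimum at ωB97M-V/def2-TZVP//B3LYP-D3(BJ)/def2-SVP in the gas phase of the propanoyl member lies 2.8 kcal/mol below that of the ethyl member.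

Now to the transition states. The group in question sits on C5, and the bond to look at there is C5-N2. By bond order is meant the Wiberg bond order in the IAO basis, at B3LYP-D3(BJ)/def2-SVP. The share of its change in bond order that C5-N2 has made at the transition state of the ethyl member, 57%, is larger than that at the transition state of the propanoyl member, 43%. As a distance, C5-N2 at the transition state of the ethyl member, 2.13 Å, is longer than that bond at the transition state of the propanoyl member, 2.00 Å.

At the other end of the reacting atoms, O8 meets C3. For the new bond, the share of its change in bond order that C3-O8 has made at the transition state of the propanoyl member, 7%, is smaller than that at the transition state of the ethyl member, 27%. In ångström, C3-O8 at the transition state of the propanoyl member, 2.75 Å, is longer than that bond at the transition state of the ethyl member, 2.26 Å.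

Taking each member on its own, at the transition state of the ethyl member, C3-O8 is less advanced than C5-N2, and at the transition state of the propanoyl member, C5-N2 is further along than C3-O8. The propanoyl transition state has the s-cis shape, with the carbonyl oxygen on the same side of its bond to C5 as the forming double bond C4-C5. As for the place on the path, the transition state of the ethyl member is central, and the transition state of the propanoyl member is early.

Then the products: the reaction energy in electronic energy between the reactant and the product, each at its lowest located minimum at ωB97M-V/def2-TZVP//B3LYP-D3(BJ)/def2-SVP in the gas phase for the propanoyl member, -14.3 kcal/mol, is lower than that for the ethyl member, -13.0 kcal/mol. For a second look at the two barriers, the barrier in electronic energy above the reactant at its lowest located minimum at B3LYP-D3(BJ)/def2-SVP in the gas phase for the ethyl member, 10.6 kcal/mol, is higher than that for the propanoyl member, 8.8 kcal/mol.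

Does the C5-N2 distance at the transition state go along with the barrier here?

In this pair the lower barrier in electronic energy above the reactant at its lowest located minimum at ωB97M-V/def2-TZVP//B3LYP-D3(BJ)/def2-SVP in the gas phase goes with the shorter C5-N2 distance at the transition state.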